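`FC(F)(F)c1ccc(S[C:3]([O:6][CH2:7][CH:9]=[CH2:4])=[S:8])cc1`

In the drawn reactant, the central carbon C3 carries three heteroatoms: the doubly bonded sulfur S8, the oxygen O6, and a further sulfur that bears an aryl ring with a trifluoromethyl group. O6 carries the allyl group, attached through the methylene carbon C7, with C9 next along the chain and the terminal methylene C4 at its end. The step as drawn is `FC(F)(F)c1ccc(S[C:3]([O:6][CH2:7][CH:9]=[CH2:4])=[S:8])cc1>>FC(F)(F)c1ccc(S[C:3](=[O:6])[S:8][CH2:4][CH:9]=[CH2:7])cc1`.

As drawn, from left to right, this step is a concerted [3,3] rearrangement of an O-allylic thiono compound to the S-allylic thiolo compound.

S8-C4 forms and O6-C7 breaks. C3-O6 rises to a double bond and S8-C3 drops to a single bond, while C7-C9 rises to a double bond and C9-C4 drops to a single bond. In the calculation, the reacting atoms at the transition state form a ring of six atoms, and its shape is a boat.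

From the structures alone, one would expect the energy of the step to turn on the two heteroatoms. The forecaster reasoned that a carbon-oxygen double bond would be much stronger than a carbon-sulfur double bond. It concluded that the exchange would be well downhill. The forecaster thought that the long carbon-sulfur bond being formed would ease the step. It thought that the departing oxygen would ease it as well. The forecaster pictured a boat ring with eclipsing and poorer orbital overlap. It reasoned that the large sulfur would lengthen the ring and that the penalty would stay moderate.

A convention is needed before any energy can be quoted: energies are given in electronic energy at ωB97M-V/def2-TZVP//B3LYP-D3(BJ)/def2-SVP in the gas phase, unless something else is named, and a barrier is counted from the reactant at its lowest located minimum.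

For the saddle point, the calculation gives a barrier in electronic energy above the reactant at its lowest located minimum at ωB97M-V/def2-TZVP//B3LYP-D3(BJ)/def2-SVP in the gas phase that comes to 31.2 kcal/mol. The blind forecast of 30.0 kcal/mol for the barrier in electronic energy above the reactant at its lowest located minimum at ωB97M-V/def2-TZVP//B3LYP-D3(BJ)/def2-SVP in the gas phase was 1.2 kcal/mol too low, which counts as a hit.

That figure is one of several correct ways to state the barrier of this saddle point. With zero-point energy included, the figure is a barrier in electronic energy with zero-point energy above the reactant at its lowest located minimum at ωB97M-V/def2-TZVP//B3LYP-D3(BJ)/def2-SVP in the gas phase that comes to 29.8 kcal/mol. The thermal correction yields a barrier in enthalpy above the reactant at its lowest located minimum at ωB97M-V/def2-TZVP//B3LYP-D3(BJ)/def2-SVP in the gas phase that comes to 29.6 kcal/mol.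

The free energy of activation is the difference in free energy between the saddle point and the reactant from which the count starts. The harmonic treatment yields a barrier in free energy (harmonic, 1 atm) above the reactant at its lowest located minimum at ωB97M-V/def2-TZVP//B3LYP-D3(BJ)/def2-SVP in the gas phase that comes to 29.4 kcal/mol. Stated as a shift, going from electronic energy to free energy (harmonic, 1 atm) at B3LYP-D3(BJ)/def2-SVP in the gas phase lowers the barrier, counted from the reactant at its lowest located minimum, by 1.8 kcal/mol. The treatment of low modes after Grimme brings a barrier in free energy (low modes after Grimme, 1 atm) above the reactant at its lowest located minimum at ωB97M-V/def2-TZVP//B3LYP-D3(BJ)/def2-SVP in the gas phase that comes to 29.8 kcal/mol. The molar standard state gives a barrier in free energy (harmonic, 1 M) above the reactant at its lowest located minimum at ωB97M-V/def2-TZVP//B3LYP-D3(BJ)/def2-SVP in the gas phase that comes to 29.4 kcal/mol, and with the Grimme treatment a barrier in free energy (low modes after Grimme, 1 M) above the reactant at its lowest located minimum at ωB97M-V/def2-TZVP//B3LYP-D3(BJ)/def2-SVP in the gas phase that comes to 29.8 kcal/mol.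

The zero of the count is a separate matter, and the minimum at the reactant end of the path is a starting point of its own. Counted from there, the calculation has a barrier in electronic energy above the minimum at the reactant end of the path at ωB97M-V/def2-TZVP//B3LYP-D3(BJ)/def2-SVP in the gas phase that comes to 30.0 kcal/mol.

The step ends with a reaction energy in electronic energy between the minima at the two ends of the path at ωB97M-V/def2-TZVP//B3LYP-D3(BJ)/def2-SVP in the gas phase that comes to -14.7 kcal/mol. The path also has a reaction energy in electronic energy between the minima at the two ends of the path at B3LYP-D3(BJ)/def2-SVP in the gas phase that comes to -13.7 kcal/mol. The separate molecules show a reaction energy in electronic energy between the separate, relaxed molecules of the two sides at ωB97M-V/def2-TZVP//B3LYP-D3(BJ)/def2-SVP in the gas phase that comes to -13.5 kcal/mol. The blind forecast of -16.0 kcal/mol for the reaction energy in electronic energy between the separate, relaxed molecules of the two sides at ωB97M-V/def2-TZVP//B3LYP-D3(BJ)/def2-SVP in the gas phase was 2.5 kcal/mol too low.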